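In `FC(F)(F)[N+:7]#[C-:4].CO[c:10]1[n:11][n:1][c:9](OC)[n:3][n:2]1>>CO[C@:10]12/[C:4](=[N:7]\C(F)(F)F)[C@:9](OC)([N:1]=[N:11]1)[N:3]=[N:2]2`, the reacting carbon of the isocyanide, C4, is the terminal atom: it carries the formal negative charge and is triply bonded to N7, which carries the formal positive charge and the trifluoromethyl group. In the six-membered ring of the tetrazine, C9 and C10 each bear a methoxy group through its oxygen, and each has two ring nitrogens as neighbours: N1 and N3 on C9, N2 and N11 on C10.

As drawn, from left to right, this step is a [4+1] cycloaddition of an isocyanide to a 1,2,4,5-tetrazine.

Two bonds form, C4-C10 and C4-C9, so this one carbon comes to bridge the former ring. In the drawn product C4-N7 is a double bond, C10-N2, C10-N11, N3-C9 and C9-N1 each drop to a single bond, and N2-N3 and N1-N11 each rise to a double bond.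

How high is the saddle point between these two ends of the path? And how far does its height depend on the kind of energy in which it is quoted?

Unless something else is named, an energy here is an electronic energy at ωB97M-V/def2-TZVP on geometries from B3LYP-D3(BJ)/def2-SVP in the gas phase and a barrier is counted from the separated molecules. For the passage from the two molecules to the saddle point, the calculation finds a 22.6 kcal/mol barrier in electronic energy above the separated molecules at ωB97M-V/def2-TZVP//B3LYP-D3(BJ)/def2-SVP in the gas phase.

The first correction brings in zero-point energy, and the step then shows a 23.1 kcal/mol barrier in electronic energy with zero-point energy above the separated molecules at ωB97M-V/def2-TZVP//B3LYP-D3(BJ)/def2-SVP in the gas phase. Going from electronic energy to electronic energy with zero-point energy at B3LYP-D3(BJ)/def2-SVP in the gas phase moves the barrier, counted from the separated molecules, by 0.5 kcal/mol: the two values count as about the same. Enthalpy comes next, with a 22.8 kcal/mol barrier in enthalpy above the separated molecules at ωB97M-V/def2-TZVP//B3LYP-D3(BJ)/def2-SVP in the gas phase. Going from electronic energy to enthalpy at B3LYP-D3(BJ)/def2-SVP in the gas phase moves the barrier, counted from the separated molecules, by 0.2 kcal/mol: the two values count as about the same.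

The free energy of activation is the difference in Gibbs energy between the transition state and the reactants at a chosen temperature and standard state. With harmonic vibrations, the step has a 33.3 kcal/mol barrier in free energy (harmonic, 1 atm) above the separated molecules at ωB97M-V/def2-TZVP//B3LYP-D3(BJ)/def2-SVP in the gas phase. Going from electronic energy to free energy (harmonic, 1 atm) at B3LYP-D3(BJ)/def2-SVP in the gas phase raises the barrier, counted from the separated molecules, by 10.7 kcal/mol. The treatment of the low modes is the next choice, and it leads to a 35.3 kcal/mol barrier in free energy (low modes after Grimme, 1 atm) above the separated molecules at ωB97M-V/def2-TZVP//B3LYP-D3(BJ)/def2-SVP in the gas phase. Going from electronic energy to free energy (low modes after Grimme, 1 atm) at B3LYP-D3(BJ)/def2-SVP in the gas phase raises the barrier, counted from the separated molecules, by 12.7 kcal/mol.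

The last choice is the standard state. A change of standard state brings a 31.4 kcal/mol barrier in free energy (harmonic, 1 M) above the separated molecules at ωB97M-V/def2-TZVP//B3LYP-D3(BJ)/def2-SVP in the gas phase. The same change, applied to the treatment of the low modes, brings a 33.4 kcal/mol barrier in free energy (low modes after Grimme, 1 M) above the separated molecules at ωB97M-V/def2-TZVP//B3LYP-D3(BJ)/def2-SVP in the gas phase.

Where does the step lead? The step has a reaction energy of 4.8 kcal/mol in electronic energy between the minima at the two ends of the path at B3LYP-D3(BJ)/def2-SVP in the gas phase. The same step has a reaction energy of 0.7 kcal/mol in electronic energy between the minima at the two ends of the path at ωB97M-V/def2-TZVP//B3LYP-D3(BJ)/def2-SVP in the gas phase.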